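I start with the drawing: `O=C(c1ccco1)[C@H]1C[C@@H:9]2[N:6]=[N:8][C@H:1]1[CH:4]=[N:5]2>>O=C(c1ccco1)[C@H]1C[CH:9]=[N:5][CH:4]=[CH:1]1.[N:8]#[N:6]`. C1 carries one hydrogen and is bonded to the ring carbon that holds the furyl ketone. C9 carries one hydrogen and has the ring methylene beside it. N6 and N8 make up the azo bridge between C9 and C1. C4 and N5 make up the imine bridge between those two carbons. That gives three bridges of two atoms each. Two bonds break: C1-N8 and N6-C9. C1-C4 rises to a double bond, C9-N5 rises to a double bond, and N5-C4 drops to a single bond. The two nitrogens leave as `N#N`, and the ring remains as `O=C(c1ccco1)[C@@H]1C=CN=CC1`.

As drawn, from left to right, this step is a retro-Diels-Alder loss of dinitrogen from the bicyclic adduct of an azine and an alkene.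

From the structures one would expect the furyl ketone to act as a spectator. The forecaster reasoned that the height of the barrier would depend on the intrinsic ease of losing the azo bridge. It reasoned that the transition state would already enjoy much of the product conjugation. The forecaster expected a strongly downhill reaction because the departing dinitrogen would be exceptionally stable. It also expected a gain from trading the bicyclic framework for a six-membered ring with conjugated double bonds.

Now I need numbers, so I fix the convention: unless something else is named, an energy here is an electronic energy at ωB97M-V/def2-TZVP on geometries from B3LYP-D3(BJ)/def2-SVP in the gas phase, and a barrier is counted from the reactant at its lowest located minimum. I begin with the bare climb. The calculation gives a barrier in electronic energy above the reactant at its lowest located minimum at ωB97M-V/def2-TZVP//B3LYP-D3(BJ)/def2-SVP in the gas phase that comes to 11.7 kcal/mol. As to that height, the blind forecast of 21.0 kcal/mol for the barrier in electronic energy above the reactant at its lowest located minimum at ωB97M-V/def2-TZVP//B3LYP-D3(BJ)/def2-SVP in the gas phase lies 9.3 kcal/mol over the calculated value.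

I take one kind of energy at a time. Zero-point motion comes in next. I write down a barrier in electronic energy with zero-point energy above the reactant at its lowest located minimum at ωB97M-V/def2-TZVP//B3LYP-D3(BJ)/def2-SVP in the gas phase that comes to 9.8 kcal/mol.

The enthalpy of activation is the heat content of the saddle point minus that of the reactant, with zero-point and thermal motion included. I note a barrier in enthalpy above the reactant at its lowest located minimum at ωB97M-V/def2-TZVP//B3LYP-D3(BJ)/def2-SVP in the gas phase that comes to 10.0 kcal/mol.

Free energy is next, with harmonic modes. I get a barrier in free energy (harmonic, 1 atm) above the reactant at its lowest located minimum at ωB97M-V/def2-TZVP//B3LYP-D3(BJ)/def2-SVP in the gas phase that comes to 9.6 kcal/mol. Now the low modes. Their treatment gives a barrier in free energy (low modes after Grimme, 1 atm) above the reactant at its lowest located minimum at ωB97M-V/def2-TZVP//B3LYP-D3(BJ)/def2-SVP in the gas phase that comes to 9.6 kcal/mol. The standard state is the last thing to change. I land on a barrier in free energy (harmonic, 1 M) above the reactant at its lowest located minimum at ωB97M-V/def2-TZVP//B3LYP-D3(BJ)/def2-SVP in the gas phase that comes to 9.6 kcal/mol. I close this ladder with a barrier in free energy (low modes after Grimme, 1 M) above the reactant at its lowest located minimum at ωB97M-V/def2-TZVP//B3LYP-D3(BJ)/def2-SVP in the gas phase that comes to 9.6 kcal/mol.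

Now I turn to where the step leads. I start with a reaction energy of -32.6 kcal/mol in electronic energy between the minima at the two ends of the path at B3LYP-D3(BJ)/def2-SVP in the gas phase. I put beside it a reaction energy of -35.2 kcal/mol in electronic energy between the minima at the two ends of the path at ωB97M-V/def2-TZVP//B3LYP-D3(BJ)/def2-SVP in the gas phase. The third entry is a reaction energy of -32.9 kcal/mol in electronic energy between the separate, relaxed molecules of the two sides at ωB97M-V/def2-TZVP//B3LYP-D3(BJ)/def2-SVP in the gas phase. The blind forecast of -46.0 kcal/mol for the reaction energy in electronic energy between the separate, relaxed molecules of the two sides at ωB97M-V/def2-TZVP//B3LYP-D3(BJ)/def2-SVP in the gas phase lies 13.1 kcal/mol under the calculated value.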